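Start with what is drawn. The reactant `CC[C@@H:9]1[N:4]([CH3:6])[CH2:3]1` is a three-membered ring made of C9, N4 and C3. C9 carries an ethyl group, N4 carries the methyl carbon C6, and C3 is an unsubstituted methylene. The product `CC[C@@H:9]([N:4]=[CH2:3])[CH3:6]` has no ring. In it C9 still bears its ethyl group and is still bonded to N4, but the methyl carbon C6 now sits on C9, and C3 is a terminal methylene joined to N4 alone.

Reading one drawing against the other gives the bond changes. C9-C6 forms. C9-C3 breaks, which opens the ring. N4-C6 breaks, which frees the methyl group from nitrogen. C3-N4 rises to a double bond. The reacting atoms C9, N4, C3 and C6 make up a ring of four atoms at the transition state.

A forecaster who saw only these structures worked through the step as follows. The forecaster reasoned that a methyl group migrates poorly and cannot bridge well. It reasoned that no neighbouring group could take up charge, so the barrier should be very high. The forecaster thought the methyl group would act like other migrating groups, so that its old bond to N4 would weaken before the new bond to C9 was made. The forecaster argued that the ring would have to open substantially before the methyl group could reach C9, so the transition state should be late. The forecaster pictured the motion as ring opening and then methyl shift over one saddle, so the path should run in two stages.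

Now to the computed path, walked from the reactant end. Two conventions come ahead of any number. For the energies, barriers are counted from the minimum at the reactant end of the path; unless something else is named they are given in electronic energy, in the gas phase, at B3LYP-D3(BJ)/def2-SVP. For the bonding, the bond orders are of Wiberg's kind, in the IAO basis and the charges are IAO charges.

The thing to look at near the start of the stretch is where the methyl carbon stands relative to N4 and C9, and whether the ring bond is still intact: 2% into the stretch of the path in which the bonds change, the electronic energy at B3LYP-D3(BJ)/def2-SVP in the gas phase stands at 67.8 kcal/mol above the minimum at the reactant end of the path; C9-C6 is 2.06 Å long (bond order 0.10), C9-C3 is 1.44 Å long (1.03), N4-C6 is 1.65 Å long (0.88).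

Where is the top of the path? The calculation answers that the transition state lies at 29% of the stretch of the path in which the bonds change. The climb to that point is a barrier in electronic energy above the minimum at the reactant end of the path at B3LYP-D3(BJ)/def2-SVP in the gas phase that comes to 94.7 kcal/mol. On the same geometries, the second level of theory has a barrier in electronic energy above the minimum at the reactant end of the path at ωB97M-V/def2-TZVP//B3LYP-D3(BJ)/def2-SVP in the gas phase that comes to 91.0 kcal/mol. As to the height, the blind forecast of 65.0 kcal/mol for the barrier in electronic energy above the minimum at the reactant end of the path at B3LYP-D3(BJ)/def2-SVP in the gas phase was 29.7 kcal/mol too low.

Next, the position of the saddle point among the bond changes. The blind forecast that the transition state would be late does not hold: judged by how far the bond changes have come, the transition state is central.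

Then there is the sequence of events, and the ring bond is the one to ask about. For the methyl transfer against the ring opening, along the path N4-C6 changes before C9-C3. Likewise, along the path C9-C6 changes before C9-C3. The forecaster's guess that the ring would open before the methyl group shifted to C9 therefore does not hold. The two bonds to the methyl carbon are a separate matter: the blind forecast that N4-C6 would change before C9-C6 along the path stays open: the calculation does not settle it.

What does that mean for the overall form of the path? The forecast that the path would run in two stages holds: the path runs in two stages through a single transition state, with no minimum between them.

What remains is the far end of the stretch. There the methyl carbon, the two atoms it travels between and the former ring bond are again worth inspecting, and the calculation shows that 99% into the stretch of the path in which the bonds change, the electronic energy at B3LYP-D3(BJ)/def2-SVP in the gas phase stands at 47.8 kcal/mol above the minimum at the reactant end of the path; C9-C6 is 1.51 Å long (bond order 1.00), C9-C3 is 1.98 Å long (0.15), N4-C6 is 2.33 Å long (0.03).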